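I start with what stays the same. Both reactions use one partner, `C[C:3](C)=[O+:1][O-:5]`, with C3 double-bonded to O1 and O1 joined to O5, which carries the negative charge. Both also run one drawn step. Here it is for the 2-furyl member: `C[C:3](C)=[O+:1][O-:5].c1coc(C[NH2:4])c1>>C[C:3](C)([O:1][OH:5])[NH:4]Cc1ccco1`. I read it off. N4 bonds to C3, so C3-N4 forms. H4 leaves N4 for O5, so N4-H4 breaks and O5-H4 forms. C3-O1 drops to a single bond. The product carries N4 and O1 on C3.

Now the one change. It lies in the amine: `[NH2:4]Cc1ccco1` for the 2-furyl member, `CC(C)CC[NH2:4]` for the isobutyl member. In each, N4 is bonded to a methylene carbon, and that carbon carries the varied group, 2-furyl or isobutyl. The group sits one carbon away from N4, on no atom that gains or loses a bond.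

What do I need to ask? How high is the barrier in each member? Does the change reach C3-N4 at the saddle point? Does it reach O5-H4?

I fix my convention: the setting, unless another is named: electronic energy, ωB97M-V/def2-TZVP//B3LYP-D3(BJ)/def2-SVP, the gas phase, with a barrier measured from the separated molecules. Now the barrier. In the calculation, from the isobutyl member to the 2-furyl member the barrier in electronic energy above the separated molecules at ωB97M-V/def2-TZVP//B3LYP-D3(BJ)/def2-SVP in the gas phase goes up by 3.0 kcal/mol, from -7.0 kcal/mol to -4.0 kcal/mol.

On to the transition states. For the bonds I need a second convention: the charges are IAO charges and the bond orders are of Wiberg's kind, in the IAO basis, at B3LYP-D3(BJ)/def2-SVP. Where on the path do they stand? The transition state is early in both members.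

N4 sits one carbon from the change. I take C3-N4 now. C3-N4 at the transition state of the 2-furyl member, 2.10 Å, is shorter than that bond at the transition state of the isobutyl member, 2.15 Å. Then I go to the bond that reaches for H4. O5-H4 at the transition state of the 2-furyl member, 1.85 Å, is shorter than that bond at the transition state of the isobutyl member, 1.93 Å. Next I check N4-H4 and the charges on the reacting atoms. The two members are about the same in the N4-H4 distance, the charge on C3, the charge on O5, the charge on N4 and the charge on H4, all at the transition state. I take that as it stands.

How far has each bond come inside one member? I begin with the isobutyl member. At the transition state of the isobutyl member, O5-H4 is less advanced than C3-N4, and at the transition state of the isobutyl member, N4-H4 is less advanced than C3-N4. At the transition state of the isobutyl member, N4-H4 and O5-H4 are about equally far along. Now the 2-furyl member. At the transition state of the 2-furyl member, C3-N4 is further along than O5-H4, and at the transition state of the 2-furyl member, N4-H4 is less advanced than C3-N4. N4-H4 and O5-H4 are about equally far along at the transition state of the 2-furyl member.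

Where does the step end? The reaction energy in electronic energy between the separate, relaxed molecules of the two sides at ωB97M-V/def2-TZVP//B3LYP-D3(BJ)/def2-SVP in the gas phase for the isobutyl member, -44.4 kcal/mol, and that for the 2-furyl member, -44.4 kcal/mol, are about the same.

And the O5-H4 distance at the transition state: does it go along with the barrier in this pair?

In this pair the lower barrier in electronic energy above the separated molecules at ωB97M-V/def2-TZVP//B3LYP-D3(BJ)/def2-SVP in the gas phase goes with the longer O5-H4 distance at the transition state.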